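`CC(C)(C)[NH2+:5][BH3-:3].C[CH:1]=[O:7]`

A tert-butyl group sits on N5 and a methyl group sits on C1 in the reaction as drawn: `CC(C)(C)[NH2+:5][BH3-:3].C[CH:1]=[O:7]>>CC(C)(C)[NH:5][BH2:3].C[CH2:1][OH:7]`. As drawn, from left to right, this step is a transfer of two hydrogens from an amine borane to a carbonyl group. The amine borane `[BH3-:3][NH2+:5]C(C)(C)C` is an uncharged molecule drawn with a formal positive charge on N5 and a formal negative charge on B3. N5 carries four substituents: the tert-butyl group, B3, H5 and one further hydrogen. B3 also carries four: N5, H3 and two further hydrogens. In acetaldehyde, `C[CH:1]=[O:7]`, C1 carries the methyl group and one hydrogen and is joined to O7 by a double bond. O7 has no other neighbour and bears no hydrogen. The two hydrogens that change places start on two atoms bonded to each other, B3 and N5, and end on two atoms bonded to each other, C1 and O7. H3 passes from boron to carbon: B3-H3 breaks and H3-C1 forms. H5 passes from nitrogen to oxygen: H5-N5 breaks and H5-O7 forms. Two bonds thus form and two break. C1-O7 drops to a single bond. B3-N5 is drawn as a single bond on both sides of the arrow. What is new in ethanol, `C[CH2:1][OH:7]`, is the pair of bonds H3-C1 and H5-O7: C1 now bears two hydrogens, and O7 bears a hydrogen. In `[BH2:3][NH:5]C(C)(C)C`, N5 and B3 each bear three substituents and no formal charge. The geometries come from B3LYP-D3(BJ)/def2-SVP; the barriers, electronic energies in the gas phase, count from the complex of the two partners. The two molecules first bind to a complex that lies 9.2 kcal/mol below them at M06-2X/def2-TZVP; from the separated molecules the saddle point stands at 2.4 kcal/mol: the barriers here count from the complex, where the climb starts. From M06-2X/def2-TZVP to ωB97M-V/def2-TZVP this step's barrier goes from 11.6 kcal/mol to 14.5 kcal/mol: by +2.9 kcal/mol. Over 155 steps of the class, computed alike, that change has a median of +2.3 kcal/mol; its middle eight tenths run from +1.7 kcal/mol to +2.9 kcal/mol: this step lies at the upper edge of that span. In eight of ten or more of these steps the class's median, added to the barrier at M06-2X/def2-TZVP, gave the barrier at ωB97M-V/def2-TZVP to within 0.6 kcal/mol: on a next step of the class computed alike allow for that much. For this step too the sum came within the allowance: 13.9 kcal/mol, 0.6 kcal/mol from its barrier at ωB97M-V/def2-TZVP; without the median added the miss is 2.9 kcal/mol; this step is one of the 155 steps counted.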